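On seeing `COC(=O)[C:1](/[CH:2]=[CH:4]/CC(C)C)=[N+:9]=[N-:3]>>COC(=O)[C:1]1=[CH:2][C@H:4](CC(C)C)[N:3]=[N:9]1`, the forecaster thought of the open chain of atoms C4, C2, C1, N9 and N3. The step drawn here, read from left to right, is a 1,5-electrocyclisation of a vinyldiazo compound to a 3H-pyrazole.

As drawn, C1 carries the ester group and the diazo unit, N9 is the inner diazo nitrogen, and N3 is the terminal one. C2 and C4 make up the alkene, and C4 bears the isobutyl group. The product is a five-membered ring. C4-N3 is the new bond that closes it. C4-C2 and C1-N9 drop to single bonds and C2-C1 rises to a double bond, while N9 and N3 are drawn with a double bond on both sides of the arrow. No bond is drawn as broken, and the formal charges of the diazo unit are gone from the product.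

For the barrier, the forecaster reasoned from the ester group on C1. It reasoned that conjugation should stabilise the diazo carbon in the reactant. It expected part of that delocalisation to be given up on the way to the ring. That loss should raise the barrier, and the forecaster argued that the ester conjugation would push its estimate toward the upper part of the range it had in mind. The forecaster assumed a moderately exothermic step, so it expected the transition state to sit near the middle of the path. It also expected the new C4-N3 bond at that point to stand roughly midway between the nonbonded separation and the final single bond.

How long is the new bond at the saddle point, how far have the bonds come there, and how high is the climb? The calculation locates a saddle point with a single imaginary frequency of 417i cm-1. The optimised structure has C4-N3 measuring 2.15 Å at the transition state. The forecast of 2.15 Å for C4-N3 came out exactly right, which counts as a hit. Toward the ring, the path ends with C4-N3 measuring 1.48 Å at the product end of the path.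

How far the bonds have come is a question of bond orders. By bond order is meant the Wiberg bond order in the IAO basis, by charge the IAO charge, at B3LYP-D3(BJ)/def2-SVP. The new bond stands at a C4-N3 bond order of 0.47 at the transition state, and C4-N3 has covered 43% of the way to its product bond order. Along the carbon chain, the saddle point shows a C2-C1 bond order of 1.41 beside a C4-C2 bond order of 1.40. The two nitrogens share an N9-N3 bond order of 2.09. The blind forecast that the transition state would be central holds: the saddle point is central. Along the path the bonds change in one stage. Of the two atoms of the new bond, C4 has a charge of -0.15 e on C4 at the reactant end of the path and a charge of -0.15 e on C4 at the transition state. N3 has a charge of -0.07 e on N3 at the reactant end of the path and a charge of -0.10 e on N3 at the transition state.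

What remains is the energy of the step. Unless something else is named, an energy here is an electronic energy at ωB97M-V/def2-TZVP on geometries from B3LYP-D3(BJ)/def2-SVP in the gas phase, and a barrier is counted from the minimum at the reactant end of the path. Between the open chain and the ring the calculation gives a -5.4 kcal/mol reaction energy in electronic energy between the minima at the two ends of the path at ωB97M-V/def2-TZVP//B3LYP-D3(BJ)/def2-SVP in the gas phase. The climb to the saddle point comes out as a barrier of 28.3 kcal/mol in electronic energy above the minimum at the reactant end of the path at ωB97M-V/def2-TZVP//B3LYP-D3(BJ)/def2-SVP in the gas phase. The blind forecast of 22.0 kcal/mol for the barrier in electronic energy above the minimum at the reactant end of the path at ωB97M-V/def2-TZVP//B3LYP-D3(BJ)/def2-SVP in the gas phase came out 6.3 kcal/mol too low.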